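`CC(=O)[N-:1][N+:8](C)=[CH2:4].C[C:6](C)=[CH2:7]`

Two bonds have to be made here: C4-C6 forms and N1-C7 forms. No bond of either molecule is broken outright. The partners are `CC(=O)[N-:1][N+:8](C)=[CH2:4]` and `C[C:6](C)=[CH2:7]`, and the outcome is `CC(=O)[N:1]1[N:8](C)[CH2:4][C:6](C)(C)[CH2:7]1`.

What do the drawn structures say about the ends that meet? N1 carries the formal negative charge and the acetyl group. N8 carries the formal positive charge and a methyl group, and it is doubly bonded to the methylene carbon C4. In the alkene, C6 bears two methyl groups and C7 is a methylene end.

What happens to the two double bonds? C4-N8 drops to a single bond, and C6-C7 drops to a single bond. N1, N8 and C4 are already joined in a chain, so the product is a five-membered ring with two neighbouring nitrogen atoms.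

How high is the saddle point between the two sides, and from where is that height counted? A convention has to be fixed for that: energies are given in electronic energy at ωB97M-V/def2-TZVP//B3LYP-D3(BJ)/def2-SVP in the gas phase, unless something else is named, and a barrier is counted from the separated molecules. On that footing the calculation gives a 16.0 kcal/mol barrier in electronic energy above the separated molecules at ωB97M-V/def2-TZVP//B3LYP-D3(BJ)/def2-SVP in the gas phase.

What does the same saddle point give when the geometries are kept and only the energy is evaluated anew? Side by side, the barrier in electronic energy above the separated molecules in the gas phase, always with the saddle point and the minima on both sides as optimised at B3LYP-D3(BJ)/def2-SVP, comes to 10.1 kcal/mol at B3LYP-D3(BJ)/def2-SVP, 14.2 kcal/mol at B3LYP-D3(BJ)/def2-TZVP, 16.2 kcal/mol at M06-2X/def2-TZVP, 12.7 kcal/mol at ωB97X-D/def2-SVP and 16.0 kcal/mol at ωB97M-V/def2-TZVP.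

How does each of these stand against the level that supplied the geometries? With the same functional, going from B3LYP-D3(BJ)/def2-SVP to B3LYP-D3(BJ)/def2-TZVP//B3LYP-D3(BJ)/def2-SVP, in electronic energy in the gas phase, raises the barrier, counted from the separated molecules, by 4.1 kcal/mol. With the same basis set and another functional, going from B3LYP-D3(BJ)/def2-SVP to ωB97X-D/def2-SVP//B3LYP-D3(BJ)/def2-SVP, in electronic energy in the gas phase, raises the barrier, counted from the separated molecules, by 2.6 kcal/mol. With both changed, going from B3LYP-D3(BJ)/def2-SVP to M06-2X/def2-TZVP//B3LYP-D3(BJ)/def2-SVP, in electronic energy in the gas phase, raises the barrier, counted from the separated molecules, by 6.1 kcal/mol.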